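Which bonds have to be made and broken in `N#Cc1cccc([C:8]([CH:5]=[CH2:9])=[N+:3]=[N-:7])c1>>N#Cc1cccc([C:8]2=[CH:5][CH2:9][N:7]=[N:3]2)c1`? One bond has to be made, C9-N7, and no bond between two atoms is lost outright.

As drawn, from left to right, this step is a 1,5-electrocyclisation of a vinyldiazo compound to a 3H-pyrazole.

What is the reactant? It is a benzene ring with two substituents standing meta to each other. One is a cyano group, the other is C8. This carbon bears three things: the benzene ring, the vinyl group through C5, and the diazo group through N3. In the diazo group, C8 is double-bonded to N3 and N3 is double-bonded to N7, with a positive formal charge on N3 and a negative one on N7. In the vinyl group, C5 bears one hydrogen and is double-bonded to C9, a methylene end with two hydrogens.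

Which atoms meet? The chain C9, C5, C8, N3, N7 has five atoms, and its two ends are the methylene carbon C9 and the terminal nitrogen N7. Between these two ends, C9-N7 forms.

What becomes of the bonds along the chain? C9-C5 drops to a single bond, C5-C8 rises to a double bond, and C8-N3 drops to a single bond. N3-N7 is drawn as a double bond on both sides of the arrow.

What is new in the product? A five-membered ring, running C8, C5, C9, N7, N3 and back to C8. C9 is now a ring methylene bonded to N7, C8 still bears the benzene ring, C5 still bears its one hydrogen, and the formal charges are gone. The cyano group is drawn unchanged on both sides.

Both barriers are electronic energies in the gas phase, counted from the reactant at its lowest located minimum, on geometries from B3LYP-D3(BJ)/def2-SVP. Between B3LYP-D3(BJ)/def2-SVP and ωB97M-V/def2-TZVP this step's barrier moves by +0.9 kcal/mol: from 23.8 kcal/mol to 24.7 kcal/mol. Eight of ten of the 54 steps of its class computed alike show a move between -0.5 kcal/mol and +1.0 kcal/mol, with a median of +0.5 kcal/mol: this step lies inside that span. A small median move, +0.5 kcal/mol: on a next step of this class computed alike allow for 1.0 kcal/mol around the barrier at B3LYP-D3(BJ)/def2-SVP with the median added: so near the sum came to the barrier at ωB97M-V/def2-TZVP in eight of ten or more of these steps. For this step too the sum came within the allowance: 24.3 kcal/mol, 0.4 kcal/mol from its barrier at ωB97M-V/def2-TZVP.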